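At the reactant end of the path, before any bond has started to change, the step stands as drawn: `CCO[C:8]1=[C:6](Cl)[CH2:5][N:9]=[N:3][CH2:7]1>>CCO[C:8]([C:6](Cl)=[CH2:5])=[CH2:7].[N:9]#[N:3]`. As drawn, from left to right, this step is a retro-Diels-Alder loss of dinitrogen from a 3,6-dihydropyridazine to a diene.

The reactant `CCO[C:8]1=[C:6](Cl)[CH2:5][N:9]=[N:3][CH2:7]1` is a single six-membered ring, and its atoms run in the order C5, N9, N3, C7, C8, C6, with C6 closing back onto C5. All six ring atoms are reacting atoms. N3 and N9 are joined by a double bond. Each nitrogen has one further neighbour in the ring: N9 is bonded to the methylene carbon C5, and N3 to the methylene carbon C7. Neither nitrogen carries a hydrogen or a substituent. The second double bond of the ring joins C8 and C6, the two carbons that link the methylene carbons to each other.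

The substituents stand on that carbon-carbon double bond. C8 carries an ethoxy group, attached through its oxygen, and C6 carries a chlorine atom. C7 is therefore the methylene carbon beside the ethoxy-bearing carbon, and C5 is the methylene carbon beside the chlorine-bearing carbon. The two carbon-nitrogen bonds of the ring thus have different neighbours on their carbon ends.

One molecule gives two. The diene `[CH2:5]=[C:6](Cl)[C:8](=[CH2:7])OCC` is an open chain of four carbons in the order C5, C6, C8, C7, with a methylene carbon at each end, the chlorine atom still on C6 and the ethoxy group still on C8. The other product is dinitrogen, `[N:9]#[N:3]`, made of N3 and N9.

The change of bonds can be read from the two sides of the drawing. C5-N9 breaks. C7-N3 breaks. C5-C6 rises to a double bond. C8-C7 rises to a double bond. C6-C8 drops to a single bond. N3-N9 rises to a triple bond. All of this happens in the same step. The carbon-chlorine bond and the bonds of the ethoxy group stay as drawn, and each methylene carbon keeps its two hydrogens.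

How far a bond has come means the share that it has made of its change in Wiberg bond order between the path's two ends; energies are electronic, at B3LYP-D3(BJ)/def2-SVP, in the gas phase, counted from the minimum at the reactant end of the path. This step's barrier is 10.6 kcal/mol and its reaction energy -35.2 kcal/mol. The saddle point has C5-N9 at 1.77 Å (bond order 0.63) and C7-N3 at 1.87 Å (bond order 0.58). At the saddle point the two breaking bonds have come 37% of their way on the mean; its class, 274 steps computed alike, has a median of 38%, with eight of ten from 35% to 41%: this step lies inside that span. Cut in two at their median reaction energy, -31.5 kcal/mol, these steps stand so: the more downhill half has its saddle points at a median of 38%, the other half at 39%: within a point of each other: in this class the two halves do not part; this step is of the more downhill half. Its class beside two others computed alike, in the order of their median reaction energies; each gives that median and the median of how far the bonds have come at the saddle points: this step's class, 274 steps: -31.5 kcal/mol, 38%; a hetero-Diels-Alder reaction of a diene with a heterodienophile, 614 steps: -15.4 kcal/mol, 43%; a [2+2] cycloreversion of a beta-lactam to an alkene and an isocyanate, 34 steps: +13.8 kcal/mol, 66%. Within 3 points of the median of this step's class: there lie eight of ten or more of its steps, and so much a next step of the class has to allow for.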